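On seeing `COC(=O)[N:1]=[N+:6]=[N-:2].COC[CH:8]=[CH2:3]>>COC[C@@H:8]1[N:2]=[N:6][N:1](C(=O)OC)[CH2:3]1`, the forecaster thought first of the ester group on N1. The step drawn here, read from left to right, is a 1,3-dipolar cycloaddition of an azide to an alkene. Partner A is `COC(=O)[N:1]=[N+:6]=[N-:2]`, which bears N1, N2 and N6, and partner B is `[CH2:3]=[CH:8]COC`, which bears C3 and C8.

The drawing settles what must happen. N1 carries the ester group, N2 is the other end of the azide, and N6 stands between them. In partner B, C3 is the methylene end and C8 carries the methoxymethyl group. The bond N1-C3 forms, the bond N2-C8 forms, and a five-membered ring closes through N1, N6, N2, C8 and C3. C3-C8 drops to a single bond, and so does N1-N6.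

Which new bond should be the shorter at the saddle point? The forecaster reasoned that the ester group would draw electron density away from the azide and lower its empty orbital. Electrons should then flow from partner B toward partner A. The occupied orbital of partner B was expected to be largest on C3, and the accepting orbital of partner A was mistakenly expected to be largest on N1, whereas in an azide it is larger on the terminal nitrogen, N2. The forecaster assumed that the methoxymethyl group on C8 would hold that end back. On the forecaster's premises, N1-C3 should therefore be the shorter bond, and N2-C8 should be the longer one.

How high should the climb be? The forecaster reasoned that the ester group would help the orbitals to match. It expected a cost from the lost linearity of the azide and from the bending of both partners. The forecaster judged that these effects would leave a barrier typical of an azide meeting a plain alkene.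

And how should the saddle point look? The forecaster reasoned that so strongly exothermic a step should have no late transition state. It expected both partners to be bent already at that point, and it concluded that the transition state would be central.

The calculation now takes over. The level is ωB97M-V/def2-TZVP//B3LYP-D3(BJ)/def2-SVP in the gas phase and the energies are given in electronic energy with zero-point energy, unless something else is named; a barrier is counted from the complex of the two partners.

What does the climb come to? One figure is a 13.4 kcal/mol barrier in electronic energy above the separated molecules at B3LYP-D3(BJ)/def2-SVP in the gas phase. Next to it stands a 24.8 kcal/mol barrier in electronic energy with zero-point energy above the complex of the two partners at ωB97M-V/def2-TZVP//B3LYP-D3(BJ)/def2-SVP in the gas phase. The blind forecast of 23.0 kcal/mol for the barrier in electronic energy with zero-point energy above the complex of the two partners at ωB97M-V/def2-TZVP//B3LYP-D3(BJ)/def2-SVP in the gas phase lies 1.8 kcal/mol under the calculated value and counts as a hit. The step ends with a reaction energy in electronic energy with zero-point energy between the minima at the two ends of the path at ωB97M-V/def2-TZVP//B3LYP-D3(BJ)/def2-SVP in the gas phase that comes to -22.1 kcal/mol.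

What does it cost the partners to reach the saddle point? The electronic distortion energy of partner B at B3LYP-D3(BJ)/def2-SVP in the gas phase, 6.2 kcal/mol, is smaller than that of partner A, 22.1 kcal/mol. Set against that stands an electronic interaction energy of -15.0 kcal/mol between the two distorted partners at the transition state at B3LYP-D3(BJ)/def2-SVP in the gas phase. As for the frontier orbitals, the gap from the HOMO of partner B to the LUMO of partner A at B3LYP-D3(BJ)/def2-SVP, 5.6 eV, is smaller than the gap from the HOMO of partner A to the LUMO of partner B at B3LYP-D3(BJ)/def2-SVP, 8.1 eV.

Now the new bonds themselves. The optimised structure has an N1-C3 distance of 2.16 Å at the transition state. The forecast of 2.15 Å for N1-C3 is 0.01 Å shorter than the calculated value and counts as a hit. For the second new bond it has an N2-C8 distance of 2.15 Å. The forecast of 2.35 Å for N2-C8 is 0.20 Å longer than the calculated value. The closed ring has an N1-C3 distance of 1.47 Å at the product end of the path and an N2-C8 distance of 1.49 Å.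

The look of the saddle point comes next. By bond order is meant the Wiberg bond order in the IAO basis, by charge the IAO charge, at B3LYP-D3(BJ)/def2-SVP. The bond order of N1-C3 at the transition state, 0.31, and that of N2-C8, 0.35, are about the same. Within the partners the computed structure has an N1-N6 bond order of 1.37 at the transition state, a C3-C8 bond order of 1.56 and an N6-N2 bond order of 2.14. N1-C3 has covered 32% of the way to its product bond order, and N2-C8 has covered 35% of the way to its product bond order. The two forming bonds have made 34% of their change in bond order on average. Along the path the bonds change in one stage. The blind forecast that the transition state would be central does not hold: the saddle point is early.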